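For `[H]/N=[C:1](/[NH2:4])[NH:9][C:7]#N>>N=[C:1]=[NH:9].N#[C:7][NH2:4]`, the bonds to make and break are these: N4-C7 is made, N9-C7 and C1-N4 are broken. In this step a carbon-nitrogen bond forms, two carbon-nitrogen bonds break and a carbon-nitrogen single bond becomes a double bond; the steps of its class, steps that start from one molecule, taken from a public data set and computed anew, all share this pattern of bonds between the same elements. The sorting looks at the changing bonds and at which of them share an atom, at nothing beyond in the molecule; the members hold up to 10 non-hydrogen atoms. The reactant is a guanidine with a cyano group on one nitrogen. C1 carries three nitrogens: an imine nitrogen through a double bond, the amino nitrogen N4 with its two hydrogens, and N9, which bears one hydrogen and links C1 to the cyano carbon C7. C7 has a triple bond to its own nitrogen and a single bond to N9. The reacting atoms make up a chain that runs N4, C1, N9, C7. The new bond joins the two ends of that chain, and the two bonds that break are its outer links. The middle link, N9-C1, rises to a double bond. At the saddle point the four reacting atoms form a ring of four atoms. The step ends in two molecules. One is carbodiimide, where C1 bears double bonds to N9 and to the imine nitrogen. The other is cyanamide, where C7 bears N4 beside its triple bond. On geometries from B3LYP-D3(BJ)/def2-SVP throughout: electronic energies in the gas phase, with barriers from the minimum at the reactant end of the path. At M06-2X/def2-TZVP this step's barrier is 65.9 kcal/mol, at ωB97M-V/def2-TZVP 64.6 kcal/mol: a move by -1.3 kcal/mol. For that change the class's median is -1.2 kcal/mol over 162 steps computed alike; eight of ten lie between -1.9 kcal/mol and -0.5 kcal/mol; this step lies inside that span. A next step of this class computed alike: its barrier at M06-2X/def2-TZVP plus the class's median, give or take 0.7 kcal/mol, is what to expect at ωB97M-V/def2-TZVP: it held in eight of ten or more of these steps. This step's own barriers, 65.9 kcal/mol at M06-2X/def2-TZVP and 64.6 kcal/mol at ωB97M-V/def2-TZVP, differ by 1.3 kcal/mol; adding the median gives 64.7 kcal/mol and leaves 0.1 kcal/mol: within the allowance. The 162 steps counted include this step.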